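`C[c:4]1[n:7][n:6][n:1](-c2ccc(OC(F)(F)F)cc2)[n:3]1`

Substituents come first. The ring carbon C4 carries a methyl group, and beyond that it has just its two ring neighbours, N3 and N7. The ring nitrogen N1 carries an aryl group, a phenyl ring with a trifluoromethoxy group para to N1. N1 sits between N3 and N6, and the other ring nitrogens, N3, N6 and N7, bear no substituent at all. The step as drawn: `C[c:4]1[n:7][n:6][n:1](-c2ccc(OC(F)(F)F)cc2)[n:3]1>>C[C:4]#[N+:3][N-:1]c1ccc(OC(F)(F)F)cc1.[N:7]#[N:6]`. As drawn, from left to right, this step is a loss of dinitrogen from a 2,5-disubstituted tetrazole to a nitrile imine.

Going round the five-membered ring of the reactant gives C4, N7, N6, N1, N3 and back to C4, so four of the five ring atoms are nitrogen. Two ring bonds break: C4-N7 and N1-N6. They lie on either side of the N6-N7 unit, and cutting both frees that unit as a separate molecule, dinitrogen, with N6 and N7 joined by a triple bond. Nothing new forms between atoms that were unbonded in the reactant. What stays behind is an open chain of three atoms, C4, N3 and N1, whose two ends keep the methyl group and the aryl group. In that chain C4-N3 is drawn as a triple bond, N3 bears a formal positive charge and N1 a formal negative charge. The tetrazole ring is gone, and the phenyl ring is the one ring left in the products. Both products are neutral overall.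

Electronic energies in the gas phase, barriers from the minimum at the reactant end of the path; both levels on geometries from B3LYP-D3(BJ)/def2-SVP. At B3LYP-D3(BJ)/def2-SVP this step's barrier is 38.3 kcal/mol, at B3LYP-D3(BJ)/def2-TZVP 35.0 kcal/mol: a move by -3.3 kcal/mol. Among the 55 steps of its class computed alike the median move is -3.4 kcal/mol; between -3.7 kcal/mol and -3.3 kcal/mol lie eight of ten: this step lies at the upper edge of that span. In eight of ten or more of these steps the class's median, added to the barrier at B3LYP-D3(BJ)/def2-SVP, gave the barrier at B3LYP-D3(BJ)/def2-TZVP to within 0.3 kcal/mol: on a next step of the class computed alike allow for that much. This step's own sum, 34.9 kcal/mol, misses its barrier at B3LYP-D3(BJ)/def2-TZVP by 0.1 kcal/mol: within the allowance; without the median added the miss is 3.3 kcal/mol; this step is itself among the 55 steps counted.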